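I start with what is drawn. In `C/[N:4]=[N+:5](\C)[N-:2]C(=O)C(F)(F)F` three nitrogens form a chain, N4, N5, N2. N4 carries a methyl group. N5 sits in the middle, with a methyl group and the formal plus charge. N2 carries the formal minus charge and the trifluoroacetyl group. In `c1cc([C:8]#[CH:3])co1` the triple bond joins C8 and C3. C8 carries the furan ring. C3 carries a hydrogen and nothing else.

I can join these two molecules in two ways. I write down both. Path 1 is `C/[N:4]=[N+:5](\C)[N-:2]C(=O)C(F)(F)F.c1cc([C:8]#[CH:3])co1>>C[N:4]1[N:5](C)[N:2](C(=O)C(F)(F)F)[C:8](c2ccoc2)=[CH:3]1`. Here N4-C3 forms and N2-C8 forms. Path 2 is `C/[N:4]=[N+:5](\C)[N-:2]C(=O)C(F)(F)F.c1cc([C:8]#[CH:3])co1>>C[N:4]1[N:5](C)[N:2](C(=O)C(F)(F)F)[CH:3]=[C:8]1c1ccoc1`. Here N4-C8 forms and N2-C3 forms. Each product has a five-membered ring, and N5 stays between N4 and N2 in that ring. In both, N4-N5 drops to a single bond and C3-C8 drops from a triple to a double bond. The paths differ in the neighbours they create. On path 1, C8 ends up bonded to N2, so the furan ring and the trifluoroacetyl group stand on adjacent ring atoms. On path 2, C8 ends up bonded to N4, so the furan ring stands beside a methylated nitrogen, and C3 with its hydrogen stands beside N2.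

I take the blind forecast next. The forecaster reasoned that two factors would pull against each other. The forecaster argued that the acyl group would drain charge from N2 and leave N4 the more electron-rich end, which is probably mistaken, as N2 likely stays the richer end even with the acyl group. It reasoned that the furan ring would donate into the triple bond and, mistakenly, that this would leave C3 the more electrophilic carbon; such donation makes C3 the more nucleophilic one. On those premises, the forecaster thought that pairing N4 with C3 would suit path 1 electronically. The forecaster judged that the trifluoroacetyl group would be the largest substituent on the nitrogen chain. It thought that path 1 would push that group toward the furan-bearing C8. It reasoned that path 2 would put N2 over the bare C3 and the small methylated N4 over C8. The forecaster judged that an electronic mismatch would be tolerated more readily than two large groups on neighbouring atoms. The forecaster expected that path 2 would have the lower barrier, and it guessed the size of the gap as well.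

Barriers are counted from the separated molecules; unless something else is named they are given in electronic energy, in the gas phase, at ωB97M-V/def2-TZVP//B3LYP-D3(BJ)/def2-SVP. Computed barriers first: the blind forecast that path 2 would have the lower barrier holds: the barrier in electronic energy above the separated molecules at ωB97M-V/def2-TZVP//B3LYP-D3(BJ)/def2-SVP in the gas phase on path 1, 15.8 kcal/mol, is higher than that on path 2, 12.4 kcal/mol. The blind forecast of 2.0 kcal/mol for the gap by which path 2 would lie below the other, both barriers taken in electronic energy above the separated molecules at ωB97M-V/def2-TZVP//B3LYP-D3(BJ)/def2-SVP in the gas phase, came out 1.4 kcal/mol too small, which counts as a hit.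

I commit to the comparison: path 2 is favoured over path 1, of the paths computed. In the calculation, the barrier in electronic energy above the separated molecules at ωB97M-V/def2-TZVP//B3LYP-D3(BJ)/def2-SVP in the gas phase of path 2 lies 3.4 kcal/mol below that of path 1.

Next I look at the transition states. At each one the reacting atoms form a ring of five atoms. Charges are IAO charges and bond orders are Wiberg bond orders in the IAO basis, at B3LYP-D3(BJ)/def2-SVP. I place each saddle point on its path: the transition state is early in both paths. How far have the new bonds come? The mean share of their change in bond order that the two forming bonds have made at the transition state of path 1, 27%, and that at the transition state of path 2, 31%, are about the same. I turn to the balance within each pair of forming bonds. The synchronicity at the transition state of path 1, 0.48, is smaller than that at the transition state of path 2, 0.88. On path 1 I can compare the pair by name: N4-C3 is further along than N2-C8 at the transition state of path 1.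

Now the charges on the two end nitrogens. The charge on N4 at the transition state of path 1, -0.16 e, is more positive than that at the transition state of path 2, -0.20 e. At the other end of the chain, the charge on N2 at the transition state of path 1, -0.29 e, is more negative than that at the transition state of path 2, -0.23 e. Does the charge on N2 at the transition state go along with the barrier here?

In this pair the lower barrier in electronic energy above the separated molecules at ωB97M-V/def2-TZVP//B3LYP-D3(BJ)/def2-SVP in the gas phase goes with the less negative charge on N2 at the transition state.

Now the two products. For the finished rings, the calculation finds that the reaction energy in electronic energy between the separate, relaxed molecules of the two sides at ωB97M-V/def2-TZVP//B3LYP-D3(BJ)/def2-SVP in the gas phase on path 1, -60.9 kcal/mol, is higher than that on path 2, -62.2 kcal/mol. One more pair of barriers remains. The barrier in electronic energy above the separated molecules at B3LYP-D3(BJ)/def2-SVP in the gas phase on path 1, 6.7 kcal/mol, and that on path 2, 6.2 kcal/mol, are about the same.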